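Take nothing on trust, and start at the reactant end of the path, with the two molecules as drawn: `[N-]=[N+]=Nc1ccc(F)cc1` and `S=C=Nc1ccccc1`. The step that joins them is written `Fc1ccc([N:3]=[N+:9]=[N-:1])cc1.c1ccc([N:2]=[C:5]=[S:8])cc1>>Fc1ccc(-[n:3]2[n:9][n:1][s:8]/[c:5]2=[N:2]\c2ccccc2)cc1`. The step drawn here, read from left to right, is a 1,3-dipolar cycloaddition of an organic azide to an isothiocyanate. This way round at the carbon-sulfur double bond is one of several ways in which these two partners could add: at either double bond of the isothiocyanate group, and either way round at each; calculation alone does not settle which way such partners take in an experiment.

Now read the atoms one by one. The azide is a chain of three nitrogen atoms: N3 carries the fluorine-bearing benzene ring, N9 stands in the middle, and N1 is the free end. The formal charges are plus on N9 and minus on N1. In the isothiocyanate, C5 stands in the middle, with a double bond to N2, which carries the plain phenyl ring, and a double bond to S8.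

The drawing demands two new bonds: N3-C5 forms and N1-S8 forms. The product `Fc1ccc(-[n:3]2[n:9][n:1][s:8]/[c:5]2=[N:2]\c2ccccc2)cc1` has a five-membered ring. Its members are N3, N9, N1, S8 and C5. C5-S8, double in the isothiocyanate, drops to a single bond, and so does N3-N9, double in the azide as drawn. N2 stands outside the ring, attached to C5 by a double bond as drawn.

A drawing carries no energies, and a sceptic wants every figure with its terms stated. Here, barriers are counted from the complex of the two partners; unless something else is named they are given in electronic energy, in the gas phase, at B3LYP-D3(BJ)/def2-SVP. Likewise, the bond orders are of Wiberg's kind, in the IAO basis. The path runs in one stage.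

The atoms to watch are N3 and C5, and N1 and S8. Where on the path does the transition state stand? The transition state lies at 42% of the stretch of the path in which the bonds change. How high is that point? The calculation puts the climb at a barrier of 28.7 kcal/mol above the complex of the two partners, in electronic energy at B3LYP-D3(BJ)/def2-SVP in the gas phase. Beside it stands a barrier of 30.4 kcal/mol above the complex of the two partners, in electronic energy at ωB97M-V/def2-TZVP//B3LYP-D3(BJ)/def2-SVP in the gas phase.

How far have the two forming bonds come at that saddle point, judged by their bond orders? The two forming bonds have made 34% of their change in bond order at the transition state, on average: by that measure (under 40% early, over 60% late) it is early; where it lies on the way, in per cent of the stretch, is another measure.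

What separates N3 from C5 there, and N1 from S8? Once 42% of the stretch of the path in which the bonds change lies behind, the electronic energy at B3LYP-D3(BJ)/def2-SVP in the gas phase has come to 28.7 kcal/mol above the complex of the two partners; N3-C5 measures 1.96 Å (bond order 0.40), N1-S8 measures 2.49 Å (0.31).

Past the top, what do N3-C5 and N1-S8 measure? Once 76% of that stretch lies behind, the energy has come to 14.6 kcal/mol; N3-C5 measures 1.53 Å (bond order 0.90), N1-S8 measures 2.15 Å (0.75). From the point at 76% of that stretch the energy has 15.5 kcal/mol yet to fall to the minimum at the product end of the path. The computed step has a reaction energy of -0.9 kcal/mol between the minima at the two ends of the path, in electronic energy at B3LYP-D3(BJ)/def2-SVP in the gas phase.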